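The task is to follow this step from its two reactants to its ring, and to state where the transition state lies, how high the barrier stands and how far the bond changes have come there.

At the reactant end of the path, the drawing shows `C=C/C=[N+](/[CH2-])C` and `C#CCOCC`. The reaction as drawn, with labels on the reacting atoms, is `C=C/[CH:5]=[N+:8](\C)[CH2-:6].CCOC[C:4]#[CH:2]>>C=C[C@H:5]1[N:8](C)[CH2:6][C:4](COCC)=[CH:2]1`. As drawn, from left to right, this step is a 1,3-dipolar cycloaddition of an azomethine ylide to an alkyne.

Start with the atoms of `C=C/[CH:5]=[N+:8](/[CH2-:6])C`. N8 carries the positive formal charge and a methyl group. It is joined to C5 by a double bond and to C6 by a single bond. C6 is a methylene end with the negative formal charge, and C5 bears the vinyl group. Now take `[CH:2]#[C:4]COCC`. C2 and C4 are the two carbons of the triple bond. C2 is the terminal carbon and holds a hydrogen, while C4 bears the ethoxymethyl group.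

Two bonds must form, C5-C2 and C6-C4. The chain C5, N8, C6 then links up with C4 and C2, so a ring of five atoms closes. In the drawing, C5-N8 drops to a single bond and C2-C4 drops to a double bond. The formal charges on N8 and C6 are gone in `C=C[C@@H:5]1[CH:2]=[C:4](COCC)[CH2:6][N:8]1C`, where C5 is a stereocentre that still bears the vinyl group.

Energies and bond orders enter from here on, and two conventions apply to them. Unless something else is named, an energy here is an electronic energy at B3LYP-D3(BJ)/def2-SVP in the gas phase and a barrier is counted from the complex of the two partners. Likewise, by bond order is meant the Wiberg bond order in the IAO basis.

The atoms to look at are C5 facing C2, and C6 facing C4. 3% into the stretch of the path in which the bonds change, the electronic energy at B3LYP-D3(BJ)/def2-SVP in the gas phase stands at 1.7 kcal/mol above the complex of the two partners; C5-C2 is 2.69 Å long (bond order 0.08), C6-C4 is 2.74 Å long (0.08).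

Where does the transition state lie? The transition state is reached at 27% of the stretch of the path in which the bonds change.

How high is the barrier? The climb comes out as a 3.4 kcal/mol barrier in electronic energy above the complex of the two partners at B3LYP-D3(BJ)/def2-SVP in the gas phase. Beside it stands a 4.0 kcal/mol barrier in electronic energy above the complex of the two partners at ωB97M-V/def2-TZVP//B3LYP-D3(BJ)/def2-SVP in the gas phase.

How far have the bond changes come at that point? Judged by how far the bond changes have come at the transition state, 20% on average (under 40% early, over 60% late), the transition state is early; the per cent of the stretch says where it lies on the way, which is another measure. The path runs in one stage.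

The atoms to read next are again C5 and C2, with C6 and C4. 97% into the stretch of the path in which the bonds change, the electronic energy at B3LYP-D3(BJ)/def2-SVP in the gas phase stands at 50.6 kcal/mol below the complex of the two partners; C5-C2 is 1.64 Å long (bond order 0.93), C6-C4 is 1.57 Å long (0.96). The point at 97% of that stretch is not the path's end: its energy stands 20.1 kcal/mol above the minimum at the product end of the path. The calculation gives a -70.7 kcal/mol reaction energy in electronic energy between the minima at the two ends of the path at B3LYP-D3(BJ)/def2-SVP in the gas phase.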